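The forecaster could see the two drawn molecules, the product, and the bonds that change; it could see no energy, no length and no bond order from the calculation. The drawn structures already say a good deal. To name the molecules, partner A is `[CH2:4]=[C:9](C)[C:2](C)=[O:1]`, which bears O1, C2, C4 and C9, and partner B is `[CH:7]1=[CH:3]C1`, which bears C3 and C7. In partner A the oxygen O1 is doubly bonded to C2, C2 is singly bonded to C9, and C9 carries a methylene end, C4. Both C2 and C9 bear a methyl group. Partner B is a ring of three carbon atoms. In the product `C[C:9]1=[C:2](C)[O:1][C@@H:7]2C[C@@H:3]2[CH2:4]1` the bond C4-C3 forms and the bond O1-C7 forms, so a new ring of six atoms stands fused to the three-membered one. In the same step C9-C2 rises to a double bond, while C4-C9, C2-O1 and C3-C7 each drop to a single bond.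

From these structures the forecaster reasoned toward four commitments. It reasoned that electrons would flow from the double bond of the small ring toward the methylene terminus of the other molecule. The carbon-carbon bond should therefore be the shorter of the two new contacts at the saddle point, and the forecaster thought that the oxygen end would follow only once charge had been pushed toward it. The forecaster argued that opening the double bond of the small ring should release much energy, and that this release would pull the transition state toward the reactants. Both new contacts were expected to stay long for that reason. The barrier was expected to lie under that of an ordinary alkene with the same four-atom component, and the forecaster judged that it would lie over that of an all-carbon diene because making the carbon-oxygen bond should be less favourable in itself. The methyl group next to the methylene terminus was expected to add somewhat to the barrier.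

The geometry of the saddle point comes first. The reacting atoms form a ring of six atoms there, in the endo arrangement, and the optimised structure has a single imaginary frequency of 412i cm-1. For the carbon-carbon contact the optimised structure shows C4-C3 at 2.11 Å at the transition state. The forecast of 2.12 Å for C4-C3 is 0.01 Å longer than the calculated value and counts as a hit. The carbon-oxygen contact is found as O1-C7 at 2.25 Å. On this second distance, the forecast of 2.45 Å for O1-C7 is 0.20 Å longer than the calculated value. For reference, the finished bonds appear as C4-C3 at 1.51 Å at the product end of the path and O1-C7 at 1.40 Å.

Lengths say where the atoms are; how much bonding has built up is a separate question, and it needs a definition: by bond order is meant the Wiberg bond order in the IAO basis, by charge the IAO charge, at B3LYP-D3(BJ)/def2-SVP. With that definition, C4-C3 stands at 38% of its change in bond order at the transition state, and O1-C7 stands at 22% of its change in bond order. In the average over both, the two forming bonds have made 30% of their change in bond order on average. As to the position of the saddle point along the reaction, the blind forecast that the transition state would be early holds: this is an early transition state.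

The electronic side can be read from the frontier orbitals and from the charge that passes between the molecules. In the orbital energies, the gap from the HOMO of partner A to the LUMO of partner B at B3LYP-D3(BJ)/def2-SVP, 6.9 eV, is larger than the gap from the HOMO of partner B to the LUMO of partner A at B3LYP-D3(BJ)/def2-SVP, 5.4 eV. At the saddle point partner B has given up 0.10 e of charge at the transition state.

The energies remain. Their convention is stated once: what follows is enthalpy at ωB97M-V/def2-TZVP on geometries from B3LYP-D3(BJ)/def2-SVP in the gas phase wherever nothing else is named, with each barrier counted from the separated molecules. The cost of reaching the saddle point can be divided between the two molecules, and the electronic distortion energy of partner A at B3LYP-D3(BJ)/def2-SVP in the gas phase, 11.9 kcal/mol, is larger than that of partner B, 8.3 kcal/mol. Against this cost stands an electronic interaction energy of -12.0 kcal/mol between the two distorted partners at the transition state at B3LYP-D3(BJ)/def2-SVP in the gas phase. For the whole step the calculation gives a reaction energy in enthalpy between the separate, relaxed molecules of the two sides at ωB97M-V/def2-TZVP//B3LYP-D3(BJ)/def2-SVP in the gas phase that comes to -46.9 kcal/mol. The climb itself is obtained as a barrier in enthalpy above the separated molecules at ωB97M-V/def2-TZVP//B3LYP-D3(BJ)/def2-SVP in the gas phase that comes to 15.3 kcal/mol. Regarding this height, the blind forecast of 19.0 kcal/mol for the barrier in enthalpy above the separated molecules at ωB97M-V/def2-TZVP//B3LYP-D3(BJ)/def2-SVP in the gas phase lies 3.7 kcal/mol over the calculated value.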